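`N=[C:2]([CH3:1])[CH3:6].CC[CH:7]=[O:3]`

In acetone imine the imine carbon C2 bears two methyl groups, C1 and C6, beside its double bond to nitrogen; in propanal the aldehyde carbon C7 bears an ethyl group and a hydrogen beside its double bond to oxygen O3: `N=[C:2]([CH3:1])[CH3:6].CC[CH:7]=[O:3]>>N=[C:2]=[CH2:6].CC[CH:7]([OH:3])[CH3:1]`. In this step, as in every member of its class, a carbon-carbon bond forms, a hydrogen-oxygen bond forms, a carbon-carbon bond breaks, a carbon-hydrogen bond breaks, a carbon-carbon single bond becomes a double bond and a carbon-oxygen double bond becomes a single bond; the members are steps that start from two molecules, all from a public data set and recomputed here. Membership goes by the changing bonds and by which of them share an atom, not by what else the molecules bear; the largest member has 10 non-hydrogen atoms. The two methyl groups of the imine take different parts. The methyl group at C1 is the one that changes its partner: C1-C2 breaks and C7-C1 forms. The methyl group at C6 gives up one hydrogen, H6: C6-H6 breaks and O3-H6 forms. C6-C2 rises to a double bond, and C7-O3 drops to a single bond. At the saddle point the reacting atoms C1, C2, C6, H6, O3 and C7 form a ring of six atoms. One product is a ketenimine, in which C2 now bears double bonds to both C6 and nitrogen and C6 is a methylene end. The other is a secondary alcohol, in which C7 now bears the methyl group C1 and a hydroxyl oxygen O3 that carries H6. In this class two molecules meet at the saddle point; its barriers here are measured from the separated molecules, at B3LYP-D3(BJ)/def2-SVP, gas phase, on that level's own geometries and harmonic frequencies. The zero-point energy is the vibrational energy left at absolute zero; the saddle point's share less the starting point's is added to the electronic barrier. This step's barrier: 88.1 kcal/mol in electronic energy, 85.4 kcal/mol with zero-point energy; the correction is -2.7 kcal/mol. Counted over 48 of the class's steps, the correction has a median of -2.1 kcal/mol; the middle four fifths reach from -3.6 kcal/mol to -0.9 kcal/mol; the step told here lies inside that range. A margin of 1.5 kcal/mol around the electronic barrier less 2.1 kcal/mol took in at least four in five of these steps: keep it for a further step. Tried on this step: 88.1 kcal/mol with 2.1 kcal/mol taken off comes to 86.0 kcal/mol; the calculation gives 85.4 kcal/mol: 0.6 kcal/mol off, inside the margin. This step's electronic barrier is better taken from ωB97M-V/def2-TZVP, which on the same geometries gives 96.2 kcal/mol.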